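The step as drawn is `n1([C@@H]2O[C@@H]([C@H]([C@H]2O)O)CO)c(Br)c(c2c1[n:7]cnc2N)C#N.[CH3:1][Br:2]>>c12[n+:7](cnc(N)c1c(c(n2[C@H]1[C@H](O)[C@H](O)[C@H](O1)CO)Br)C#N)[CH3:1].[Br-:2]`. N7 sits in the six-membered ring of the substrate, between a ring carbon that bears hydrogen and a fusion carbon shared with the five-membered ring. That fusion carbon also carries the ring nitrogen that bears the sugar. The amino group stands elsewhere on the six-membered ring, on neither N7 nor a neighbour of N7. The bromine and the cyano group stand on carbons of the five-membered ring. C1, the carbon of the bromomethane, carries three hydrogens and Br2.

As drawn, the step is an SN2 attack on an alkyl halide by a pyridine-type ring nitrogen.

Which bonds have to change? N7-C1 forms and C1-Br2 breaks. In the product N7 bears a formal positive charge and the methyl group, and Br2 stands alone as bromide. Nothing else on the drawing changes its bonds.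

What lengths do the two bonds have on the two sides of the step? The calculation yields C1-Br2 measuring 1.94 Å at the path's reactant end, and on the other side N7-C1 at 1.49 Å at the product end.

And between those two pictures, at the transition state? The computed structure shows an N7-C1 distance of 1.96 Å and C1-Br2 at 2.51 Å in the transition structure.

How far has each bond changed in that structure? For this question, GFN2-xTB yielded charges and Wiberg bond orders. The saddle point holds N7-C1 with a bond order of 0.38 in the transition structure and C1-Br2 with a bond order of 0.54.

Which partner gives electrons in that structure, and which receives them? The substrate has given up charge at the saddle point, and the bromomethane has taken up charge at the saddle point.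

One question remains open: how high is the step?

The origin of the structures and energies is OrbMol v2, which is a neural network potential. The zero is the two partners' complex, in gas-phase free energy (298 K and 1 atm, Grimme's treatment of low modes), save where noted. In the calculation the climb to this saddle point comes out as a 34.5 kcal/mol barrier. The path began from one initial conformer. The potential was built to copy ωB97M-V in def2-TZVPD.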